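`CO[C:3]1=[C:8](C=O)[CH2:9][S:4](=O)(=O)[CH2:1]1>>CO[C:3]([C:8](C=O)=[CH2:9])=[CH2:1].O=[S:4]=O`

`CO[C:3]1=[C:8](F)[CH2:9][S:4](=O)(=O)[CH2:1]1>>CO[C:3]([C:8](F)=[CH2:9])=[CH2:1].O=[S:4]=O`

Read from left to right, both reactions drawn here are of one class: each is a cheletropic loss of sulfur dioxide from a 3-sulfolene to a diene.

In both reactions the ring skeleton and the bonds that change are the same. Each reactant is a five-membered ring of C1, C3, C8, C9 and S4, in which S4 bears two oxygen atoms, C3 and C8 are joined by the ring's double bond, and C1 and C9 are methylene carbons attached to S4. C3 carries a methoxy group in both members. Two bonds break, C9-S4 and C1-S4, and no bond forms between atoms that were apart. Within the carbon chain, C9-C8 rises to a double bond, C3-C1 rises to a double bond and C8-C3 drops to a single bond. The one group that is changed sits on C8: the formyl member has a formyl group there, the fluoro member a fluorine atom. C8 has no bond to S4; it is a neighbour of C9, which loses its bond to S4. The products are sulfur dioxide, made up of S4 and its two oxygen atoms, and an open-chain diene, in which C1 and C9 are the terminal methylene carbons, C3 bears the methoxy group and C8 bears the formyl group or the fluorine atom.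

The geometries come from the gas phase for both media; the barriers are told in electronic energy, all of them at B3LYP-D3(BJ)/def2-SVP; either member's barrier starts from the reactant at its lowest located minimum; which barrier is the lower is said only for gaps over 1.0 kcal/mol. The formyl member comes to a barrier of 19.8 kcal/mol in the gas phase, the fluoro member to one of 19.5 kcal/mol; at 0.3 kcal/mol apart the two are too close to call. For the formyl member the barrier in a conductor-like polarizable continuum model of acetonitrile is 21.8 kcal/mol, for the fluoro member it is 18.1 kcal/mol: the fluoro member has the lower one, by 3.7 kcal/mol. Set against the gas phase, the conductor-like model of acetonitrile moves the formyl member's barrier by +2.0 kcal/mol and the fluoro member's by -1.4 kcal/mol; taken as the fluoro member's barrier less the formyl member's, the gap is -0.3 kcal/mol in the gas phase and -3.7 kcal/mol in the conductor-like model of acetonitrile, a move of 3.4 kcal/mol. Among 397 counted pairs that 293 reactions of the class form, by size, the median move is 0.9 kcal/mol for a barrier and 0.7 kcal/mol for a gap, and eight gaps of ten move by 1.5 kcal/mol or less; of the 225 pairs whose gap is called in the gas phase, the order is kept in the conductor-like model of acetonitrile by 173, turned round by 1 and too close to call for 51; this pair is one of those counted. Should a further pair of this class come up, the estimate of the gap in the conductor-like model of acetonitrile is the gap in the gas phase, to within 1.5 kcal/mol in eight cases of ten; the barriers themselves move somewhat further: 0.9 kcal/mol in the median against 0.7 kcal/mol, less than twice as far; none of these numbers says how accurate the continuum model is. For this pair the gap's move is 3.4 kcal/mol: beyond the 1.5 kcal/mol of eight in ten; too close to call in the gas phase, the pair's order is called in the conductor-like model of acetonitrile: the fluoro member has the lower barrier.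

How often such an estimate holds was counted on some computed cases of the class; for further cases it may hold less often.

On the same geometries the more reliable ωB97M-V/def2-TZVP gives gas-phase barriers of 33.6 kcal/mol for the formyl member and 32.4 kcal/mol for the fluoro member.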